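`C[S@+:1]([CH2-:5])[CH2:3][CH2:4]c1cccc(F)c1`

Bonds to make and break: H4-C5, H4-C4 and C3-S1, all in `C[S@+:1]([CH2-:5])[CH2:3][CH2:4]c1cccc(F)c1>>C[S:1][CH3:5].Fc1cccc([CH:4]=[CH2:3])c1`. As drawn, from left to right, this step is an alpha',beta elimination of a free sulfonium ylide over five centres, the ylide carbon taking the beta hydrogen, giving an alkene and a sulfide.

Start with the reactant, `C[S@+:1]([CH2-:5])[CH2:3][CH2:4]c1cccc(F)c1`. S1 carries the formal plus charge and three carbons: a methyl group, the ylide carbon C5 and the methylene carbon C3. C5 is a methylene carbon with the formal minus charge, bonded to S1 and to no other heavy atom. C3 links S1 to C4. C4 bears H4, one further hydrogen and the aryl ring, a phenyl ring with fluorine meta to C4. Counting along the bonds, C5 reaches C4 through S1 and C3, and H4 is the atom that bridges the two ends.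

Two bonds break and one forms: H4-C4 breaks, H4-C5 forms, and in the same step C3-S1 breaks. Both products are neutral, with no formal charges left. In `[CH2:3]=[CH:4]c1cccc(F)c1`, C4-C3 rises to a double bond; C3 is now a terminal methylene, and C4 bears one hydrogen and the aryl ring. In `C[S:1][CH3:5]`, C5 is a methyl group holding the former H4, and S1 is a neutral sulfide sulfur bearing two methyl groups.

Harmonic frequencies, geometries and energies all come from B3LYP-D3(BJ)/def2-SVP; an ideal gas, 1 atm, 298.15 K; both barriers are heights above the reactant at its lowest located minimum; throughout this class one molecule passes through the saddle point. To reach a free energy of activation the electronic barrier is corrected for zero-point energy, for thermal enthalpy and, through minus the temperature times its change, for entropy. This step's barrier goes from 9.3 kcal/mol in electronic energy to 7.6 kcal/mol in free energy: by -1.7 kcal/mol. The corrections of 62 counted steps of the class have a median of -1.9 kcal/mol; four fifths lie from -2.4 kcal/mol to -1.3 kcal/mol; the step told here lies inside that range. With 1.9 kcal/mol taken off, the electronic barrier met the barrier in free energy within 0.6 kcal/mol in at least four of five counted steps; the same serves for a further step of the class. Here: 9.3 kcal/mol less 1.9 kcal/mol leaves 7.4 kcal/mol, against 7.6 kcal/mol computed: 0.2 kcal/mol apart, inside the margin.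

How often such an estimate holds was counted on some computed cases of the class; for further cases it may hold less often.

This step's electronic barrier is better taken from ωB97M-V/def2-TZVP, which on the same geometries gives 16.9 kcal/mol.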